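The tert-butyl member: `[CH2:2]=[NH+:6][CH2-:8].CC(C)(C)[CH:4]=[CH2:7]>>CC(C)(C)[C@H:4]1[CH2:8][NH:6][CH2:2][CH2:7]1`

The methoxycarbonyloxy member: `[CH2:2]=[NH+:6][CH2-:8].COC(=O)O[CH:4]=[CH2:7]>>COC(=O)O[C@H:4]1[CH2:8][NH:6][CH2:2][CH2:7]1`

Taken from left to right as drawn, the one reaction is a 1,3-dipolar cycloaddition of an azomethine ylide to an alkene and so is the other.

The one change between the two structures: the group on C4 is tert-butyl in the tert-butyl member and methoxycarbonyloxy in the methoxycarbonyloxy member. The tert-butyl group is joined to C4 through its quaternary carbon, the methoxycarbonyloxy group through a single oxygen atom, with a carbonyl carbon next along.

Left-hand side, both members: two separate molecules. One is the azomethine ylide, a three-atom chain C2, N6, C8 with a double bond C2-N6, a formal positive charge on N6 and a formal negative charge on C8. The other is the alkene, with a double bond C7-C4, where C7 is a methylene end and C4 carries the group. Right-hand side: one molecule, a saturated five-membered ring of C4, C8, N6, C2 and C7, with both formal charges gone.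

Two bonds form: C2-C7 joins one end of the ylide to the methylene end, and C8-C4 joins the other end to the carbon with the group. C2-N6 drops to a single bond, and C7-C4 drops to a single bond.

On the left-hand side the group is on C4, an alkene carbon; on the right-hand side it is on C4, a ring carbon bonded to C8 and C7. So on each side it is on an atom whose bonds change, and the rest of the group is further off.

Two reaction energies within 1.0 kcal/mol of each other are too close to call; otherwise the more negative one is named as the lower; the structures of reactants and products were optimised once, in the gas phase, and both media use them; both reaction energies are defined alike: the difference between the separate, relaxed molecules of the two sides, with the left-hand side subtracted; what is compared throughout is the electronic reaction energy at B3LYP-D3(BJ)/def2-SVP.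

The reaction energies in the gas phase are -65.5 kcal/mol (the tert-butyl member) and -68.2 kcal/mol (the methoxycarbonyloxy member); the two differ by 2.7 kcal/mol, with the methoxycarbonyloxy member the lower.

In a conductor-like polarizable continuum model of toluene, -63.8 kcal/mol is computed as the reaction energy of the tert-butyl member, -66.7 kcal/mol as that of the methoxycarbonyloxy member; the two differ by 2.9 kcal/mol, with the methoxycarbonyloxy member the lower.

Run the methoxycarbonyloxy member's reaction forwards and the tert-butyl member's backwards, on paper: the energy of that exchange is the methoxycarbonyloxy member's reaction energy less the tert-butyl member's.

From the gas phase to the conductor-like model of toluene, +1.7 kcal/mol is the shift of the tert-butyl member's reaction energy and +1.5 kcal/mol that of the methoxycarbonyloxy member's; the difference reads -2.7 kcal/mol in the gas phase and -2.9 kcal/mol in the conductor-like model of toluene and so changes by 0.2 kcal/mol.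

For this class the count runs over 381 pairs, which draw on 354 reactions: signs aside, the median is 2.3 kcal/mol for a reaction energy's shift and 0.3 kcal/mol for a difference's change, and 0.5 kcal/mol bounds the change in eight pairs out of ten; of 298 pairs with a lower member in the gas phase, that member is still the lower in the conductor-like model of toluene in 288, the other one in none, and the call is too close in 10; this pair was itself counted.

For a pair of the class that was not counted, take the difference in the conductor-like model of toluene to be its value in the gas phase: within 0.5 kcal/mol of that value eight times out of ten; the ranking is kept in 288 of 298 ranked pairs; one reaction energy alone shifts by 2.3 kcal/mol in the median, at least double the 0.3 kcal/mol of a difference; the counts compare one setting with the other and give no verdict on the continuum model.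

The rule, applied to this pair, misses by 0.2 kcal/mol, within the 0.5 kcal/mol allowed; in the gas phase as in the conductor-like model of toluene, the lower reaction energy belongs to the methoxycarbonyloxy member.

How often such an estimate holds was counted on some computed cases of the class; for further cases it may hold less often.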